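The bonds to be made and broken are named by the atom labels of the reaction as drawn: `C[N+:3]([CH-:8][C:9](CC#N)=[CH2:1])=[CH2:6]>>C[N:3]1[CH:8]=[C:9](CC#N)[CH2:1][CH2:6]1`.

The step drawn here, read from left to right, is a 1,5-electrocyclisation of a C-vinyl azomethine ylide.

Which bond is new? C6-C1 forms, and it is the one bond that the drawing adds. It joins two methylene ends: C6, attached to nitrogen, and C1, attached to C9. No bond between two atoms is lost outright in this step.

Which bonds change their order? N3-C6 is drawn as a double bond and drops to a single bond. C9-C1 is also drawn as a double bond and drops to a single bond. C8-C9 is drawn as a single bond and rises to a double bond.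

What does the reactant carry at these atoms? In `[CH2:1]=[C:9]([CH-:8][N+:3](=[CH2:6])C)CC#N`, N3 bears the formal positive charge and a methyl group, and it is bonded to both C6 and C8. C8 bears the formal negative charge and one hydrogen, and it links N3 to C9. C9 carries a cyanomethyl group, a methylene carbon with the cyano group at its end. C6 and C1 each bear two hydrogens. The methyl group and the cyanomethyl group keep all their bonds as drawn.

What is new in the product? `C[N:3]1[CH:8]=[C:9](CC#N)[CH2:1][CH2:6]1` contains a ring of five atoms, closed by the C6-C1 bond. The formal charges are gone, and N3 now bears three single bonds. The ring's one double bond is C8-C9, and C1 and C6 are now adjacent ring methylene groups.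

Electronic energies in the gas phase, barriers from the reactant at its lowest located minimum; both levels on geometries from B3LYP-D3(BJ)/def2-SVP. At M06-2X/def2-TZVP this step's barrier is 12.5 kcal/mol, at ωB97M-V/def2-TZVP 11.0 kcal/mol: a move by -1.5 kcal/mol. The 93 steps of its class computed alike show -1.6 kcal/mol in the median for that change, eight of ten between -2.4 kcal/mol and -1.4 kcal/mol: this step lies inside that span. Add the class's median to a barrier at M06-2X/def2-TZVP: in eight of ten or more of these steps the sum lay within 0.8 kcal/mol of the barrier at ωB97M-V/def2-TZVP; on a next step of the class allow for as much. This step's own sum, 10.9 kcal/mol, misses its barrier at ωB97M-V/def2-TZVP by 0.1 kcal/mol: within the allowance; taken as it is, the barrier at M06-2X/def2-TZVP misses that at ωB97M-V/def2-TZVP by 1.5 kcal/mol; this step is itself among the 93 steps counted.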